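`F[C:6](F)(F)[S@+:5]([CH2-:8])[CH2:3][CH3:9]`

Bonds made and broken here are H9-C8, H9-C9 and C3-S5, all in `F[C:6](F)(F)[S@+:5]([CH2-:8])[CH2:3][CH3:9]>>F[C:6](F)(F)[S:5][CH3:8].[CH2:3]=[CH2:9]`. As drawn, from left to right, this step is an alpha',beta elimination of a free sulfonium ylide over five centres, the ylide carbon taking the beta hydrogen, giving an alkene and a sulfide. The reactant `[CH2-:8][S@+:5]([CH2:3][CH3:9])[C:6](F)(F)F` has a formally positive sulfur, S5, carrying three carbons: the formally negative methylene carbon C8, the trifluoromethyl carbon C6, and C3, the methylene end of an ethyl group whose methyl carbon is C9. H9 is one of the three hydrogens on C9. H9-C9 breaks and H9 passes to C8, where H9-C8 forms, making C8 a methyl carbon on S5. C3-S5 breaks, and C3-C9 rises to a double bond. The products are `[CH3:8][S:5][C:6](F)(F)F`, the sulfide with C8 and C6 on a neutral S5, and the ethene `[CH2:3]=[CH2:9]`, made of C3 and C9. The zero of every barrier is the reactant at its lowest located minimum; every structure stays as optimised in the gas phase; a solvent model changes the energy alone; barriers are told in electronic energy, at B3LYP-D3(BJ)/def2-SVP. This step's barrier stands at 13.3 kcal/mol in the gas phase and at 15.0 kcal/mol in a conductor-like polarizable continuum model of acetonitrile, a shift of +1.7 kcal/mol with the change of medium. In the class as counted, 62 steps, this change of medium moves the barrier by +1.2 kcal/mol in the median; +0.3 kcal/mol to +2.2 kcal/mol covers eight of ten steps; this step is one of the counted; it lies within that span. As for a further step of this class, add 1.2 kcal/mol to the value in the gas phase, and the result estimates that step's barrier in the conductor-like model of acetonitrile; the margin on that is 1.0 kcal/mol, the span's greatest distance from the median; what the margin covers is the shift's spread among the counted steps, not a model's error; at 1.0 kcal/mol the margin is over half of the median's 1.2 kcal/mol: the rule says which way the barrier shifts rather than how far. With this step's own numbers the rule reads 13.3 kcal/mol plus 1.2 kcal/mol, or 14.5 kcal/mol, beside 15.0 kcal/mol computed in the conductor-like model of acetonitrile; the two lie 0.5 kcal/mol apart, inside the margin; had nothing been added, 1.7 kcal/mol would lie between the two. This step's gas-phase barrier is better taken from ωB97M-V/def2-TZVP, which on the same geometries gives 21.9 kcal/mol.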